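Notes on a pair, starting from the drawings: `N#C[C:9]#[N+:6][O-:4].CC(=O)O[CH:2]=[C:5](C)C>>CC(=O)O[C@H:2]1[C:9](C#N)=[N:6][O:4][C:5]1(C)C` and `N#C[C:9]#[N+:6][O-:4].COC(=O)[CH:2]=[C:5](C)C>>COC(=O)[C@@H:2]1[C:9](C#N)=[N:6][O:4][C:5]1(C)C`. Both members start from `N#C[C:9]#[N+:6][O-:4]`, with a cyano group on C9 and the chain C9, N6, O4 as its working end. Both alkenes carry two methyl groups on C5. What differs is the group on C2: an acetoxy group in `CC(=O)O[CH:2]=[C:5](C)C`, bonded through its oxygen, and a methoxycarbonyl group in `COC(=O)[CH:2]=[C:5](C)C`, bonded through its carbonyl carbon. So the change sits directly on an atom that takes a new bond. C9-C2 forms there, O4-C5 forms at the other alkene carbon, and the product ring has five atoms.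

From the structures the forecaster reasoned that the cyano group on C9 would make the dipole strongly electron-poor. It reasoned that such a dipole would react fastest with an electron-rich alkene. The acetoxy group should push density into the double bond through an oxygen lone pair, and the methoxycarbonyl group should withdraw density from it. The forecaster thought that the ester would partly compensate with a better orbital match at C2. The forecaster concluded that the acetoxy member would have the lower barrier, and it expected the gap to stay limited by that ester advantage.

Unless something else is named, an energy here is an electronic energy at ωB97M-V/def2-TZVP on geometries from B3LYP-D3(BJ)/def2-SVP in the gas phase, and a barrier is counted from the separated molecules. On the ordering of the pair: the blind forecast that the acetoxy member would have the lower barrier does not hold: the barrier in electronic energy above the separated molecules at ωB97M-V/def2-TZVP//B3LYP-D3(BJ)/def2-SVP in the gas phase for the acetoxy member, 14.1 kcal/mol, is higher than that for the methoxycarbonyl member, 11.7 kcal/mol. The barrier in electronic energy above the separated molecules at ωB97M-V/def2-TZVP//B3LYP-D3(BJ)/def2-SVP in the gas phase of the acetoxy member lies 2.4 kcal/mol above that of the methoxycarbonyl member. The blind forecast of 2.0 kcal/mol for the gap by which the acetoxy member would lie below the other, both barriers taken in electronic energy above the separated molecules at ωB97M-V/def2-TZVP//B3LYP-D3(BJ)/def2-SVP in the gas phase, came out 4.4 kcal/mol too large.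

Now the two transition states. The charges are IAO charges and the bond orders are of Wiberg's kind, in the IAO basis, at B3LYP-D3(BJ)/def2-SVP. The transition state is early in both members.

Start with C9-C2, the new bond on the changed carbon. The two members are about the same in the C9-C2 distance and the charge on O4, all at the transition state. The other new bond is O4-C5, on the alkene carbon that carries the two methyl groups. In the calculation, O4-C5 at the transition state of the acetoxy member, 2.40 Å, is longer than that bond at the transition state of the methoxycarbonyl member, 2.35 Å. As for where each step ends, the reaction energy in electronic energy between the separate, relaxed molecules of the two sides at ωB97M-V/def2-TZVP//B3LYP-D3(BJ)/def2-SVP in the gas phase for the acetoxy member, -55.0 kcal/mol, is lower than that for the methoxycarbonyl member, -51.5 kcal/mol.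

Back to the atoms of the new bonds, and to the changed carbon in particular: the charge on C2 at the transition state of the acetoxy member, 0.02 e, is more positive than that at the transition state of the methoxycarbonyl member, -0.22 e. Its bonding partner comes next: the charge on C9 at the transition state of the methoxycarbonyl member, 0.00 e, is more positive than that at the transition state of the acetoxy member, -0.03 e. Then the alkene carbon with the two methyl groups: the charge on C5 at the transition state of the methoxycarbonyl member, 0.12 e, is more positive than that at the transition state of the acetoxy member, 0.06 e.

Does the charge on C5 go along with the barrier in this pair?

In this pair the lower barrier in electronic energy above the separated molecules at ωB97M-V/def2-TZVP//B3LYP-D3(BJ)/def2-SVP in the gas phase goes with the more positive charge on C5 at the transition state.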